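How close did the blind forecast come on this step, and what does its transition state look like?

Let us begin with what the forecaster could see: the structures, the bonds that change, the level of theory and the medium. It could see no number from the calculation, so it had no energy, no length and no charge to work with. You can look at the same drawing it had: `COC(=O)C[SiH2:7][N:2](C)[C:6](C)=[O:4]>>COC(=O)C[SiH2:7][O:4]/[C:6](C)=[N:2]/C`.

As drawn, from left to right, this step is a 1,3-shift of a silyl group from nitrogen to oxygen.

Read the left side slowly. Si7 carries two hydrogens and a methylene carbon, and that carbon leads on to the ester group. Si7 is also bonded to N2, which carries a methyl group and is joined to C6. C6 carries a second methyl group and is double-bonded to O4. On the right side, Si7 sits on O4, and C6 is double-bonded to N2. At silicon, Si7-O4 forms and Si7-N2 breaks. The drawing shows a change around C6 as well: N2-C6 rises to a double bond and C6-O4 drops to a single bond. N2 and O4 both sit on C6, so the two atoms that trade silicon are neighbours of one carbon.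

Now follow the forecaster's thinking from those structures. The forecaster pictured silicon bound partially to both N2 and O4 at the transition state. It reasoned that silicon would tolerate such a hypervalent arrangement well. It also reasoned that O4 should attack silicon readily. The long bonds at silicon should offset part of the cost of the cyclic arrangement, in the forecaster's view. The nitrogen lone pair should push into C6 as silicon leaves. The forecaster expected the ester group to be a remote and weak influence on silicon. It judged that silicon should move easily between the two atoms, and it concluded that the barrier should show this.

For the shape of the transition state, the forecaster assumed that the side with silicon on oxygen would be the more stable one. It inferred that the transition state should not come late. It expected both partial bonds to be stretched by similar amounts, and it concluded that the transition state should sit near the middle of the path. It also expected the forming bond to be somewhat longer than the breaking one at that point.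

With that reasoning laid out, we can turn to the calculation and take one thing at a time. The optimised structure of the saddle point has a single imaginary frequency of 158i cm-1. For the energies, the setting, unless another is named: electronic energy, ωB97M-V/def2-TZVP//B3LYP-D3(BJ)/def2-SVP, the gas phase, with a barrier measured from the minimum at the reactant end of the path. The climb comes to a 10.9 kcal/mol barrier at ωB97M-V/def2-TZVP//B3LYP-D3(BJ)/def2-SVP in the gas phase, in electronic energy, above the minimum at the reactant end of the path. The blind forecast of 21.0 kcal/mol for the barrier in electronic energy above the minimum at the reactant end of the path at ωB97M-V/def2-TZVP//B3LYP-D3(BJ)/def2-SVP in the gas phase was 10.1 kcal/mol too high. The step as a whole comes to a 2.3 kcal/mol reaction energy at ωB97M-V/def2-TZVP//B3LYP-D3(BJ)/def2-SVP in the gas phase, in electronic energy, between the minima at the two ends of the path. At this level, the forecaster's assumption that the side with silicon on oxygen would be the more stable one does not hold.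

Next, the geometry, starting with the bond that breaks. The calculation has Si7-N2 at 1.79 Å at the reactant end of the path. The path then brings us to Si7-N2 at 2.03 Å at the transition state. The forecast of 1.95 Å for Si7-N2 was 0.08 Å too short, which counts as a hit. Now for the bond that forms, where the computed structure shows Si7-O4 at 1.90 Å. The forecast of 2.05 Å for Si7-O4 was 0.15 Å too long, which counts as a hit. Even so, the guess that the forming bond would be longer than the breaking one at the transition state does not hold: it is the shorter of the two. The path closes with Si7-O4 at 1.71 Å at the product end of the path. The imaginary mode tells us how the motion is shared. Of the stretching of the two forming and breaking bonds in the imaginary mode, Si7-O4 makes up 41%; of the stretching of the two forming and breaking bonds in the imaginary mode, Si7-N2 makes up 59%.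

Bond orders and charges come next, and charges are IAO charges and bond orders are Wiberg bond orders in the IAO basis, at B3LYP-D3(BJ)/def2-SVP. At silicon the calculation has Si7-O4 with a bond order of 0.49 at the transition state and Si7-N2 with a bond order of 0.47. Around C6 it has N2-C6 with a bond order of 1.56 and C6-O4 with a bond order of 1.27. For the charges, begin with Si7 with a charge of 0.91 e at the reactant end of the path, N2 with a charge of -0.43 e and O4 with a charge of -0.48 e. Beside these stand Si7 with a charge of 0.94 e at the transition state, N2 with a charge of -0.35 e and O4 with a charge of -0.53 e.

That leaves the question of where the saddle point sits along the path. Si7-O4 has made 62% of its change in bond order. Si7-N2 has made 45% of its change in bond order. The two forming and breaking bonds have made 54% of their change in bond order on average. The blind forecast that the transition state would be central holds: the transition state is central.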